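The alkyne `[CH:9]#[C:5]C(C)(C)CC` ends in C9, which bears one hydrogen and is joined by a triple bond to C5. C5 bears a carbon that carries two methyl groups and an ethyl group. The borane `[BH:4]1OCCO1` is a five-membered ring of one boron, two oxygen and two carbon atoms. Its boron, B4, is bonded to both oxygen atoms and carries H4. The step as drawn is `CCC(C)(C)[C:5]#[CH:9].C1CO[BH:4]O1>>CCC(C)(C)/[CH:5]=[CH:9]/[B:4]1OCCO1`. The step drawn here, read from left to right, is a hydroboration of an alkyne by a free monomeric borane, boron and hydrogen adding to one side over four centres. C9-B4 and C5-H4 form in it, and B4-H4 breaks. How high is the barrier of this step, and how does that number change with the kind of energy, the level and the medium?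

As a starting convention, what follows is electronic energy at ωB97M-V/def2-TZVP on geometries from B3LYP-D3(BJ)/def2-SVP in the gas phase, with each barrier counted from the separated molecules, wherever nothing else is named. The calculation yields a barrier that comes to 30.2 kcal/mol above the separated molecules, in electronic energy at ωB97M-V/def2-TZVP//B3LYP-D3(BJ)/def2-SVP in the gas phase. The first correction gives a barrier that comes to 30.1 kcal/mol above the separated molecules, in electronic energy with zero-point energy at ωB97M-V/def2-TZVP//B3LYP-D3(BJ)/def2-SVP in the gas phase. Next comes a barrier that comes to 29.6 kcal/mol above the separated molecules, in enthalpy at ωB97M-V/def2-TZVP//B3LYP-D3(BJ)/def2-SVP in the gas phase. The step then shows a barrier that comes to 42.5 kcal/mol above the separated molecules, in free energy (harmonic, 1 atm) at ωB97M-V/def2-TZVP//B3LYP-D3(BJ)/def2-SVP in the gas phase. In the treatment of low modes after Grimme, the entropy of each vibration lies between that of a harmonic oscillator and that of a free rotor, closer to the rotor the softer the vibration, while zero-point energy and enthalpy stay harmonic. This treatment leads to a barrier that comes to 43.1 kcal/mol above the separated molecules, in free energy (low modes after Grimme, 1 atm) at ωB97M-V/def2-TZVP//B3LYP-D3(BJ)/def2-SVP in the gas phase. A change of standard state gives a barrier that comes to 40.6 kcal/mol above the separated molecules, in free energy (harmonic, 1 M) at ωB97M-V/def2-TZVP//B3LYP-D3(BJ)/def2-SVP in the gas phase. The low-mode treatment at that standard state gives a barrier that comes to 41.2 kcal/mol above the separated molecules, in free energy (low modes after Grimme, 1 M) at ωB97M-V/def2-TZVP//B3LYP-D3(BJ)/def2-SVP in the gas phase.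

The next question concerns the level of theory. Keeping the structures of the saddle point and of the minima on both sides as B3LYP-D3(BJ)/def2-SVP gave them, the barrier in electronic energy above the separated molecules in the gas phase is 28.5 kcal/mol at B3LYP-D3(BJ)/def2-SVP, 30.8 kcal/mol at M06-2X/6-311+G(d,p), 30.1 kcal/mol at ωB97X-D/6-311+G(d,p), 30.7 kcal/mol at ωB97X-D/def2-TZVP and 30.2 kcal/mol at ωB97M-V/def2-TZVP. Taken one at a time, going from B3LYP-D3(BJ)/def2-SVP to M06-2X/6-311+G(d,p)//B3LYP-D3(BJ)/def2-SVP, in electronic energy in the gas phase, raises the barrier, counted from the separated molecules, by 2.3 kcal/mol. In the same comparison, going from B3LYP-D3(BJ)/def2-SVP to ωB97X-D/6-311+G(d,p)//B3LYP-D3(BJ)/def2-SVP, in electronic energy in the gas phase, raises the barrier, counted from the separated molecules, by 1.6 kcal/mol. Likewise, going from B3LYP-D3(BJ)/def2-SVP to ωB97X-D/def2-TZVP//B3LYP-D3(BJ)/def2-SVP, in electronic energy in the gas phase, raises the barrier, counted from the separated molecules, by 2.2 kcal/mol.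

The last question concerns the medium, and four continuum treatments are available. With the first, the barrier, counted from the separated molecules, moves by 0.7 kcal/mol on the way from the gas phase into a conductor-like polarizable continuum model of acetonitrile, at B3LYP-D3(BJ)/def2-SVP, in electronic energy: the two values count as about the same. With the second, the barrier, counted from the separated molecules, moves by 0.2 kcal/mol on the way from the gas phase into the SMD (solvation model based on density) continuum model of acetonitrile, at B3LYP-D3(BJ)/def2-SVP, in electronic energy: the two values count as about the same. With the third, the barrier, counted from the separated molecules, moves by 0.4 kcal/mol on the way from the gas phase into a conductor-like polarizable continuum model of toluene, at B3LYP-D3(BJ)/def2-SVP, in electronic energy: the two values count as about the same. With the fourth, the barrier, counted from the separated molecules, moves by 0.2 kcal/mol on the way from the gas phase into the SMD (solvation model based on density) continuum model of toluene, at B3LYP-D3(BJ)/def2-SVP, in electronic energy: the two values count as about the same.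

Where does the step lead? The product `CCC(C)(C)/[CH:5]=[CH:9]/[B:4]1OCCO1` carries B4 on C9 and the former H4 on C5. The step shows a -45.4 kcal/mol reaction energy between the minima at the two ends of the path, in electronic energy at B3LYP-D3(BJ)/def2-SVP in the gas phase. The step has a -43.5 kcal/mol reaction energy between the minima at the two ends of the path, in electronic energy at ωB97M-V/def2-TZVP//B3LYP-D3(BJ)/def2-SVP in the gas phase.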